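`C=[C:6](C[C:3](N)=[C:1](N)N)[C:9]#N`

The ring where the bonds change: at the saddle point of this step, C1, C3, C6 and C9 are a ring of four atoms, all of them carbon. The step as drawn: `C=[C:6](C[C:3](N)=[C:1](N)N)[C:9]#N>>C=[C:6]1C[C@:3]1(N)[C:1](N)(N)[C:9]#N`. Two carbon-carbon bonds form, a carbon-carbon bond breaks and a carbon-carbon double bond becomes a single bond: this step and the other members of its class, steps that start from one molecule, taken from a public data set and computed anew, share this pattern of bonds. The class takes in which changing bonds share an atom and leaves out all else in a structure; in size the members go up to 10 non-hydrogen atoms.

Start with the reactant, one open chain with two carbon-carbon double bonds and a cyano group. C6 is an alkene carbon: it bears a terminal methylene through its double bond, the cyano carbon C9, and a saturated methylene link to C3. C3 and C1 are the two carbons of the other double bond. C3 bears one amino group and the link; C1 bears two amino groups, which makes three amino groups on that alkene. Note the connectivity: C1 and C9 lie at the two ends of a stretch of five carbons, C1, C3, the link, C6, C9, and C3 and C6 are joined through the link.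

Now the changes. C6-C9 breaks and C1-C9 forms, which takes the cyano group off C6 and puts it on C1. C3-C6 closes, and C1-C3 drops to a single bond.

The product has a new three-membered ring of C3, C6 and the link carbon, with the terminal methylene as an exocyclic double bond on C6. C3 is now a ring carbon and a stereocentre, bearing its amino group and C1; C1 is a saturated carbon bearing two amino groups and the cyano group.

The two barriers are taken from the minimum at the reactant end of the path; one level serves throughout, B3LYP-D3(BJ)/def2-SVP in the gas phase, for geometries and harmonic frequencies too; in this class one molecule passes through the saddle point. The zero-point energy is the vibrational energy left at absolute zero; the saddle point's share less the starting point's is added to the electronic barrier. This step's barrier goes from 76.6 kcal/mol in electronic energy to 75.2 kcal/mol with zero-point energy: by -1.4 kcal/mol. The class is counted over 257 steps: their median correction is -2.0 kcal/mol, and four in five of them fall between -3.1 kcal/mol and -1.3 kcal/mol; the step told here lies inside that range. A margin of 1.1 kcal/mol around the electronic barrier less 2.0 kcal/mol took in at least four in five of these steps: keep it for a further step. 76.6 kcal/mol less 2.0 kcal/mol leaves 74.6 kcal/mol; computed: 75.2 kcal/mol; the gap, 0.6 kcal/mol, lies inside the margin.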